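`[RhH2+:4]<-1<-2(<-[CH:3]([C@H]3[C@@H](/C=C/C#CC#CC#CC)O3)=[CH2:6]1)(<-[P:5](c1ccccc1)(CC[P:1]2(c1ccccc1)c1ccccc1)c1ccccc1)<-[OH]C`

A terminal alkene, C3-C6, sits side-on on the rhodium atom Rh4; its inner carbon C3 bears an epoxide ring, and that ring carries a chain of one alkene and several triple bonds ending in a methyl group. `[RhH2+:4]<-1<-2(<-[CH:3]([C@H]3[C@@H](/C=C/C#CC#CC#CC)O3)=[CH2:6]1)(<-[P:5](c1ccccc1)(CC[P:1]2(c1ccccc1)c1ccccc1)c1ccccc1)<-[OH]C>>[RhH+:4]<-1(<-[OH]C)([C@H:3]([CH3:6])[C@@H]2O[C@@H]2/C=C/C#CC#CC#CC)<-[P:1](c2ccccc2)(CC[P:5]1(c1ccccc1)c1ccccc1)c1ccccc1` At the start Rh4 carries bis(diphenylphosphino)ethane and methanol. The chelate forms a ring through Rh4, P1 and P5 with an ethane bridge, and phenyl rings fill the other places on both phosphorus atoms. A second hydride stands beside H4 on the metal. In kind, the step is an insertion of an alkene into one rhodium-hydrogen bond of a cationic dihydride. The alkene starts lined up with the bond from Rh4 to H4, so no turn is in the barrier. The origin of the structures and energies is OrbMol v2, which is a neural network potential. The complex is a cation with one charge, taken without a counterion. This is one step of the cycle, from a complex treated as formed.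

The forecaster saw the drawing, the kind of step and a note on the starting form, and no number. It reasoned that H4 would move to the terminal carbon C6 while the metal kept C3, giving a secondary alkyl with the epoxide on it and a new methyl end. The alkene already lay along the metal-hydrogen bond, the cationic metal made it electrophilic, and the hydride sat opposite a strongly donating group, so it judged that little reorganisation was needed and that the path would be a short slide with a low barrier. The unhindered terminal carbon helped, it thought, and the epoxide-bearing group on C3 cost only a little. It weighed a new carbon-hydrogen bond and a metal-carbon bond against the lost alkene hold and a lost metal-hydrogen bond, and it judged the step moderately downhill, with the open site partly filled by the new methyl group or by the epoxide oxygen. With a low barrier and a downhill energy, it placed the saddle point early, with the metal-hydrogen bond stretched only a little.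

OrbMol v2 aims to copy ωB97M-V/def2-TZVPD, and a small network taught at that level on like steps corrected the electronic energies. Electronic energies hold no zero-point energy, and a hydrogen moves in this step. Barriers start from the starting form, as gas-phase electronic energy. The path opens with a climb of 2.3 kcal/mol to the saddle point. The barrier comes from a single starting conformer. The forecast of 6.0 kcal/mol for the barrier was 3.7 kcal/mol too high. Counted from the start, the final form is 4.2 kcal/mol lower. On end minus start the forecaster gave -7.0 kcal/mol, which is 2.8 kcal/mol too low. That leaves a barrier of 6.5 kcal/mol for the way back. One barrier of the step, forward or back, lies near the method's error. C6-H4 forms while Rh4-H4 and Rh4-C6 turn into an agostic contact. Before the step Rh4-H4 is 1.57 Å, at the saddle point 1.62 Å, after the step 1.86 Å. The guess of 1.66 Å for Rh4-H4 at the saddle lay 0.04 Å too long. At the transition state Rh4-C6 reads 2.23 Å; it is 2.24 Å before the step and 2.32 Å after the step. After the step C6-H4 is 1.18 Å. The saddle-point length of C6-H4 is left out, as the method fixes it less well. C3-C6 runs from 1.38 Å before the step to 1.42 Å at the transition state and to 1.50 Å after the step. Before the step the angle C3-Rh4-H4 is about 100°, at the saddle point about 85°, after the step 70°. Rh4-C3 passes from 2.14 Å at the saddle to 2.06 Å after the step. Rh4-P1 moves from 2.27 Å before the step to 2.31 Å at the transition state and to 2.35 Å after the step, while Rh4-P5 moves from 2.38 Å before the step to 2.34 Å in the transition state and to 2.24 Å after the step. The end form carries a secondary alkyl: C3 now holds Rh4, the epoxide ring and a new methyl group built on C6, with methanol, the chelate and the second hydride still on the metal. The epoxide ring and its chain stay intact through the step. At the end H4 and C6 are held by Rh4 in an agostic contact, which the drawing does not show. Forms with the ligands rearranged were not computed.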